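`C[CH2:7][OH:5].Fc1cccc(C[CH:8]=[O:9])c1>>C[CH:7]=[O:5].Fc1cccc(C[CH2:8][OH:9])c1`

`C[CH2:7][OH:5].C1COC(C[CH:8]=[O:9])O1>>C[CH:7]=[O:5].C1COC(C[CH2:8][OH:9])O1`

As drawn, from left to right, either reaction is an uncatalysed transfer of two hydrogens from an alcohol to a carbonyl group.

Common to both reactions: the alcohol is ethanol, with C7 carrying the methyl group, O5 and H7, and with H5 sitting on O5. The other partner in both is an aldehyde: C8 is double-bonded to O9, holds one hydrogen of its own, and is joined to a methylene carbon. The bond changes are shared as well. H7-C8 and H5-O9 form; H7-C7 and O5-H5 break. C7-O5 rises to a double bond, and C8-O9 drops to a single bond.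

What differs is the group on that methylene carbon. In the 3-fluorophenyl member it is a benzene ring, bonded to the methylene through one ring carbon, with fluorine on a ring carbon two positions along. In the 1,3-dioxolan-2-yl member it is a five-membered ring of three carbons and two oxygens, bonded to the methylene through the carbon between the two oxygens. In each member the methylene stands between this group and C8, and no atom of the group takes part in a bond change.

Products: ethanol gives acetaldehyde in both, with C7 and O5 as its carbonyl carbon and oxygen. Each aldehyde becomes a primary alcohol with O9 as its hydroxyl oxygen, and the changed group stays on the methylene.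

The zero of both barriers is the separated molecules; two barriers that lie 1.0 kcal/mol or less apart count as too close to call; every barrier below is an electronic energy in the gas phase; the energies at both levels rest on the geometries optimised at B3LYP-D3(BJ)/def2-SVP. At B3LYP/def2-SVP, the 3-fluorophenyl member has a barrier of 23.5 kcal/mol and the 1,3-dioxolan-2-yl member one of 21.9 kcal/mol; the 1,3-dioxolan-2-yl member's is the lower by 1.6 kcal/mol. The 3-fluorophenyl member's barrier stands at 17.3 kcal/mol and the 1,3-dioxolan-2-yl member's at 17.1 kcal/mol at B3LYP-D3(BJ)/def2-SVP; with 0.2 kcal/mol between the two, the barriers are too close to call. The 3-fluorophenyl member's barrier moves by -6.2 kcal/mol from B3LYP/def2-SVP to B3LYP-D3(BJ)/def2-SVP, the 1,3-dioxolan-2-yl member's by -4.8 kcal/mol; the gap, the 1,3-dioxolan-2-yl member's barrier less the 3-fluorophenyl member's, goes from -1.6 kcal/mol to -0.2 kcal/mol: a move of 1.4 kcal/mol. With 250 pairs of 226 reactions of this class counted, the sizes of the moves have these medians: 5.2 kcal/mol for a barrier, 0.6 kcal/mol for a gap; for eight of ten gaps the move is 1.2 kcal/mol or less; of the 144 pairs whose gap is called at B3LYP/def2-SVP, the order is kept at B3LYP-D3(BJ)/def2-SVP by 111, turned round by none and too close to call for 33; the count holds this pair too. As for a further pair of this class, the estimate of the gap at B3LYP-D3(BJ)/def2-SVP is the gap at B3LYP/def2-SVP, to within 1.2 kcal/mol in eight cases of ten; a barrier by itself moves by 5.2 kcal/mol in the median, at least twice as far as a gap (0.6 kcal/mol); the 1.2 kcal/mol comes from the spread of the gaps' moves and holds nothing of the error of either level. This pair's own move of the gap, 1.4 kcal/mol, lies beyond the 1.2 kcal/mol of eight in ten; the order of the two is called at B3LYP/def2-SVP and too close to call at B3LYP-D3(BJ)/def2-SVP.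

How often such an estimate holds was counted on some computed cases of the class; for further cases it may hold less often.

Outside that comparison, on the same geometries, the more reliable ωB97M-V/def2-TZVP gives barriers of 26.9 kcal/mol for the 3-fluorophenyl member and 26.4 kcal/mol for the 1,3-dioxolan-2-yl member.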